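The azide `N#CC[N:5]=[N+:7]=[N-:9]` and the alkyne `C[C:3]#[C:8]CC` are the starting structures of both paths, and a sceptic begins by asking what actually differs between them. In the azide, N5 carries the cyanomethyl group and N9 is the free terminal nitrogen, with N7 between them. In the alkyne, C3 carries the methyl group and C8 the ethyl group. Two bonds form in either case, and the paths differ in the pairing alone. Path 1 joins N5 to C3 and N9 to C8: `N#CC[N:5]=[N+:7]=[N-:9].CC[C:8]#[C:3]C>>CC[c:8]1[n:9][n:7][n:5](CC#N)[c:3]1C`. Path 2 joins N5 to C8 and N9 to C3: `N#CC[N:5]=[N+:7]=[N-:9].CC[C:8]#[C:3]C>>CC[c:8]1[n:5](CC#N)[n:7][n:9][c:3]1C`. Each product is a five-membered ring of three nitrogens and two carbons. The nitrogen with the cyanomethyl group is bonded to the ring carbon with the methyl group in `CCc1nnn(CC#N)c1C` and to the ring carbon with the ethyl group in `CCc1c(C)nnn1CC#N`.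

What has to be known? How far has each new bond come at each transition state? How high is each barrier? Does the gap between the barriers separate the paths?

Path 1 comes first, and the distances are the plainest thing to check. N5-C3 at the transition state of path 1, 2.28 Å, is longer than N9-C8, 2.14 Å. Does a difference in length mean that one bond has come further than the other? That question needs a measure of bond change. The bond orders are of Wiberg's kind, in the IAO basis, at B3LYP-D3(BJ)/def2-SVP. With that measure, at the transition state of path 1, N9-C8 and N5-C3 are about equally far along.

Path 2 needs the same two checks. N9-C3 at the transition state of path 2, 2.16 Å, is shorter than N5-C8, 2.26 Å. As for progress, N9-C3 and N5-C8 are about equally far along at the transition state of path 2.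

Now the heights, and a convention has to be fixed for them. Unless something else is named, an energy here is an electronic energy at ωB97M-V/def2-TZVP on geometries from B3LYP-D3(BJ)/def2-SVP in the gas phase, and a barrier is counted from the complex of the two partners. Set side by side, the barrier in electronic energy above the complex of the two partners at ωB97M-V/def2-TZVP//B3LYP-D3(BJ)/def2-SVP in the gas phase on path 2, 23.2 kcal/mol, and that on path 1, 23.3 kcal/mol, are about the same. How wide is the gap? The barrier in electronic energy above the complex of the two partners at ωB97M-V/def2-TZVP//B3LYP-D3(BJ)/def2-SVP in the gas phase of path 1 and that of path 2 lie 0.1 kcal/mol apart, which counts as about the same. And the verdict? Path 2 and path 1 lie too close to name a winner.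

What, then, sets the two transition states apart? The progress of the new bonds and the balance between them have to be compared. The two paths are about the same in the mean share of their change in bond order that the two forming bonds have made and the synchronicity, all at the transition state. As for position along the path, the transition state is early in both paths.

Where do the paths end in energy? The reaction energy in electronic energy between the minima at the two ends of the path at ωB97M-V/def2-TZVP//B3LYP-D3(BJ)/def2-SVP in the gas phase on path 1, -69.9 kcal/mol, is lower than that on path 2, -68.6 kcal/mol.

A final question is how the pair of barriers looks with the functional that supplied the geometries. The calculation gives a barrier of 19.1 kcal/mol in electronic energy above the complex of the two partners at B3LYP-D3(BJ)/def2-SVP in the gas phase on path 1. Beside it stands a barrier of 19.2 kcal/mol in electronic energy above the complex of the two partners at B3LYP-D3(BJ)/def2-SVP in the gas phase on path 2.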